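The reacting atoms of `N#Cc1cccc(C[CH2:8][C:7](=O)[CH:9]=[N+:2]=[N-:4])c1>>N#Cc1cccc(C[CH2:8][CH:9]=[C:7]=O)c1.[N:2]#[N:4]` are a carbonyl carbon and its neighbours: C7 bears the oxygen, and its two carbon partners are the methylene carbon C8 and the diazo carbon C9. As drawn, from left to right, this step is a Wolff rearrangement.

The reactant is a diazo ketone. Its chain starts at a benzene ring, which carries a cyano group meta to the chain, and runs through an unlabelled methylene group to C8, then to C7 and C9, and ends in N2 and N4. C8 bears two hydrogens and is bonded to that unlabelled methylene carbon and to C7. C7 bears no hydrogen: its three neighbours are the oxygen, C8 and C9. C9 bears one hydrogen and is drawn with a double bond to N2, and N2 with a double bond to N4; the formal positive charge stands on N2 and the formal negative charge on N4. No bond of the ring, of the cyano group or of the unlabelled methylene carbon changes, and the carbon-oxygen bond at C7 stays as drawn.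

Two bonds break and one forms, and two others change their order. C9-N2 breaks, and N2-N4 rises to a triple bond. C8-C7 breaks and C8-C9 forms, in the same step, so C8 exchanges C7 for C9 as its partner in the chain. C7-C9 rises to a double bond.

What is new in the organic product is its chain end, a ketene: C9 bears C8 and its one hydrogen, and the terminal C7 bears nothing beyond C9 and the oxygen. The other product is dinitrogen.

B3LYP-D3(BJ)/def2-SVP for energies, geometries and harmonic frequencies alike, an ideal gas at 298.15 K and 1 atm; in this class one molecule passes through the saddle point, and barriers count from the reactant at its lowest located minimum. A Gibbs free energy of activation adds to the electronic barrier the changes in zero-point energy, thermal enthalpy and, times minus the temperature, entropy. The barrier goes from 44.2 kcal/mol in electronic energy to 40.2 kcal/mol in free energy: by -4.0 kcal/mol. One molecule keeps its translation and nearly all its rotation: the entropy term alone comes to -1.0 kcal/mol. 104 reactions counted for the class: a median correction of -4.9 kcal/mol, four in five between -5.6 kcal/mol and -3.6 kcal/mol; here it lies inside that range. A margin of 1.3 kcal/mol around the electronic barrier less 4.9 kcal/mol took in at least four in five of these reactions: keep it for a further reaction. Here: 44.2 kcal/mol less 4.9 kcal/mol leaves 39.3 kcal/mol, against 40.2 kcal/mol computed: 0.9 kcal/mol apart, inside the margin. On the same geometries the more reliable ωB97M-V/def2-TZVP gives this step an electronic barrier of 35.1 kcal/mol.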